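In `O=[N+]([O-])c1cccc([C:6]#[N+:1][O-:5])c1` the carbon C6 bears a benzene ring with a nitro group at the meta position and is bonded to N1, which carries O5. In `FC(F)(F)[C:7]#[C:4]C(F)(F)F` the alkyne carbons C7 and C4 each bear a trifluoromethyl group. The step as drawn is `O=[N+]([O-])c1cccc([C:6]#[N+:1][O-:5])c1.FC(F)(F)[C:7]#[C:4]C(F)(F)F>>O=[N+]([O-])c1cccc(-[c:6]2[n:1][o:5][c:4](C(F)(F)F)[c:7]2C(F)(F)F)c1`. As drawn, from left to right, this step is a 1,3-dipolar cycloaddition of a nitrile oxide to an alkyne. Two new bonds form, C6-C7 and O5-C4. The product holds a ring of five atoms.

From these structures the forecaster reasoned that both partners were poor in electrons. It reasoned that the nitro group lowered the frontier orbitals of the dipole and that the two trifluoromethyl groups lowered those of the alkyne. The forecaster concluded that no strong polarity matching would help. Even so, the forecaster judged the alkyne to be highly activated toward cycloaddition. The forecaster argued that bending the linear alkyne toward the product geometry would relieve repulsion between the fluorines and the pi system, which is probably mistaken, since the fluorines sit on saturated carbons and not on the alkyne carbons. For the overall energy, the forecaster reasoned that forming an aromatic ring and converting two pi bonds into two sigma bonds would benefit the reaction energy. It assumed that the trifluoromethyl and nitro groups would have little effect on the thermochemistry.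

The first question is the height of the saddle point. The setting, unless another is named: electronic energy, ωB97M-V/def2-TZVP//B3LYP-D3(BJ)/def2-SVP, the gas phase, with a barrier measured from the separated molecules. The calculation gives a barrier of 8.7 kcal/mol at ωB97M-V/def2-TZVP//B3LYP-D3(BJ)/def2-SVP in the gas phase, in electronic energy, above the separated molecules. The blind forecast of 13.0 kcal/mol for the barrier in electronic energy above the separated molecules at ωB97M-V/def2-TZVP//B3LYP-D3(BJ)/def2-SVP in the gas phase turned out 4.3 kcal/mol too high.

The minimum at the reactant end of the path is a starting point of its own, and from it the climb comes out as a barrier of 13.7 kcal/mol at ωB97M-V/def2-TZVP//B3LYP-D3(BJ)/def2-SVP in the gas phase, in electronic energy, above the complex of the two partners. Counted from the complex of the two partners the barrier in electronic energy at B3LYP-D3(BJ)/def2-SVP in the gas phase is 7.1 kcal/mol higher than counted from the separated molecules. Keep basis-set superposition in mind: with a double-zeta basis, partners that sit close use each other's basis functions, so the complex and the saddle point both come out a few kcal/mol too low relative to the separated molecules.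

The next matter is the level of theory, with the geometries left as they are. Level after level on the same structures (the saddle point and the minima on both sides, from B3LYP-D3(BJ)/def2-SVP), the barrier in electronic energy above the separated molecules in the gas phase reads 5.4 kcal/mol at B3LYP-D3(BJ)/def2-SVP, 4.1 kcal/mol at B3LYP-D3(BJ)/6-31G(d), 9.2 kcal/mol at M06-2X/6-311+G(d,p), 8.0 kcal/mol at M06-2X/6-31G(d) and 8.7 kcal/mol at ωB97M-V/def2-TZVP. Taking the shifts one at a time, from B3LYP-D3(BJ)/def2-SVP to B3LYP-D3(BJ)/6-31G(d)//B3LYP-D3(BJ)/def2-SVP the barrier, counted from the separated molecules, falls by 1.3 kcal/mol; both barriers are in electronic energy in the gas phase. Next, from B3LYP-D3(BJ)/def2-SVP to M06-2X/6-31G(d)//B3LYP-D3(BJ)/def2-SVP the barrier, counted from the separated molecules, rises by 2.6 kcal/mol; both barriers are in electronic energy in the gas phase. In the same way, from B3LYP-D3(BJ)/def2-SVP to M06-2X/6-311+G(d,p)//B3LYP-D3(BJ)/def2-SVP the barrier, counted from the separated molecules, rises by 3.8 kcal/mol; both barriers are in electronic energy in the gas phase.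

Continuum solvent comes last. The barrier, counted from the separated molecules, moves by 0.8 kcal/mol on the way from the gas phase into a conductor-like polarizable continuum model of acetonitrile, at B3LYP-D3(BJ)/def2-SVP, in electronic energy: the two values count as about the same. With the second model of that solvent, the barrier, counted from the separated molecules, moves by 0.7 kcal/mol on the way from the gas phase into the SMD (solvation model based on density) continuum model of acetonitrile, at B3LYP-D3(BJ)/def2-SVP, in electronic energy: the two values count as about the same. For the other solvent, the barrier, counted from the separated molecules, moves by 0.4 kcal/mol on the way from the gas phase into a conductor-like polarizable continuum model of toluene, at B3LYP-D3(BJ)/def2-SVP, in electronic energy: the two values count as about the same. With its second model, the barrier, counted from the separated molecules, rises by 1.3 kcal/mol on the way from the gas phase into the SMD (solvation model based on density) continuum model of toluene, at B3LYP-D3(BJ)/def2-SVP, in electronic energy.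

The step leads to the product. It has a reaction energy of -88.9 kcal/mol at ωB97M-V/def2-TZVP//B3LYP-D3(BJ)/def2-SVP in the gas phase, in electronic energy, between the separate, relaxed molecules of the two sides. The blind forecast of -60.0 kcal/mol for the reaction energy in electronic energy between the separate, relaxed molecules of the two sides at ωB97M-V/def2-TZVP//B3LYP-D3(BJ)/def2-SVP in the gas phase turned out 28.9 kcal/mol too high. The path shows a reaction energy of -83.8 kcal/mol at ωB97M-V/def2-TZVP//B3LYP-D3(BJ)/def2-SVP in the gas phase, in electronic energy, between the minima at the two ends of the path. The same path has a reaction energy of -77.8 kcal/mol at B3LYP-D3(BJ)/def2-SVP in the gas phase, in electronic energy, between the minima at the two ends of the path.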